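The first thought of a forecaster who sees only `FC(F)(F)c1ccc(/[CH:9]=[S+:6]/[O-:1])cc1.C[C:3]#[C:4]Br>>C[C:3]1=[C:4](Br)[C@@H:9](c2ccc(C(F)(F)F)cc2)[S:6][O:1]1` would be that two small molecules should meet at both ends and close a ring. The step drawn here, read from left to right, is a 1,3-dipolar cycloaddition of a sulfine (a thiocarbonyl oxide) to an alkyne. Partner A is `[O-:1]/[S+:6]=[CH:9]/c1ccc(C(F)(F)F)cc1`, which bears O1, S6 and C9, and partner B is `C[C:3]#[C:4]Br`, which bears C3 and C4.

Let us read the board before anything else. In partner A the sulfur S6 stands between C9 and O1, with a formal plus on S6 and a formal minus on O1. C9 carries one hydrogen and a benzene ring, and the trifluoromethyl group sits para on that ring. In partner B the triple bond runs between C3 and C4, with a methyl group on C3 and a bromine on C4. On the right of the arrow we count a five-membered ring of O1, S6, C9, C4 and C3, the formal charges are gone, and C9 is now a stereocentre. So two bonds form, C9-C4 and O1-C3. C9-S6, drawn double on the left, drops to a single bond, and C4-C3, drawn triple on the left, drops to a double bond.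

What should the climb cost? The forecaster reasoned that neither partner was strongly activated. It expected a moderate orbital gap, and it reasoned from that gap to a figure for the barrier above the complex of the two partners.

Where should the two new contacts stand? The forecaster thought that the aryl ring on C9 would pull electron density away and make that carbon the electrophilic terminus. It reasoned that O1 would be a weakly nucleophilic end, and mistook it for a soft one, though the oxygen of a sulfine is a hard centre. It argued that the bromine on C4 could accommodate developing negative charge. It expected positive character to build at C3 next to the methyl group, and it pictured O1 capturing that centre. The forecaster reasoned that bond formation at the carbon of the dipole should run ahead of the carbon-oxygen bond. So C9-C4 should be the shorter contact at the transition state, and O1-C3 should be the longer and weaker one.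

And the look of the saddle point? The forecaster judged that the barrier it anticipated and a ring closure that would cost the sulfine its conjugation should place the transition state midway along the path.

Now we turn to the calculation, and the energies come first: unless something else is named, an energy here is an electronic energy at ωB97M-V/def2-TZVP on geometries from B3LYP-D3(BJ)/def2-SVP in the gas phase, and a barrier is counted from the complex of the two partners. What does it cost to bring each partner into the shape it has at the saddle point? The electronic distortion energy of partner B at B3LYP-D3(BJ)/def2-SVP in the gas phase, 12.8 kcal/mol, is larger than that of partner A, 9.2 kcal/mol. The 9.2 kcal/mol of electronic energy to distort partner A, the 12.8 kcal/mol of electronic energy to distort partner B and the electronic interaction energy of -13.6 kcal/mol between them add up to the barrier of 8.4 kcal/mol in electronic energy above the separated molecules at B3LYP-D3(BJ)/def2-SVP in the gas phase. The climb itself comes out as a barrier of 23.9 kcal/mol in electronic energy above the complex of the two partners at ωB97M-V/def2-TZVP//B3LYP-D3(BJ)/def2-SVP in the gas phase. The blind forecast of 25.0 kcal/mol for the barrier in electronic energy above the complex of the two partners at ωB97M-V/def2-TZVP//B3LYP-D3(BJ)/def2-SVP in the gas phase was 1.1 kcal/mol too high, which counts as a hit. On the far side of the saddle point lies the ring, and for the step as a whole we have a reaction energy in electronic energy between the minima at the two ends of the path at ωB97M-V/def2-TZVP//B3LYP-D3(BJ)/def2-SVP in the gas phase that comes to -52.8 kcal/mol.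

Back to the saddle point itself, and to the carbon-carbon contact first. The optimised structure has a C9-C4 distance of 2.26 Å at the transition state. The forecast of 2.20 Å for C9-C4 was 0.06 Å too short, which counts as a hit. Now the contact between oxygen and carbon, where the computed structure has an O1-C3 distance of 2.20 Å. The forecast of 2.40 Å for O1-C3 was 0.20 Å too long. The guess that C9-C4 would be the shorter of the two contacts does not hold. Following the path on to the ring, we reach a C9-C4 distance of 1.51 Å at the product end of the path and an O1-C3 distance of 1.36 Å.

How do the bonds change on the way? Along the path the bonds change in one stage. To talk about how far they have come we need a common measure: by bond order is meant the Wiberg bond order in the IAO basis, by charge the IAO charge, at B3LYP-D3(BJ)/def2-SVP. The bond order of C9-C4 at the transition state, 0.31, and that of O1-C3, 0.26, are about the same. The three bonds that the partners bring along carry a bond order of 2.41 for C4-C3 at the transition state, a bond order of 1.30 for C9-S6 and a bond order of 1.16 for O1-S6. Between the two molecules, partner A has taken up 0.03 e of charge at the transition state, and partner B has given up 0.03 e of charge at the transition state. So how far along the road from the reactants to the ring are the two new bonds? C9-C4 stands at 30% of its change in bond order at the transition state, and O1-C3 stands at 24% of its change in bond order. On average the two forming bonds stand at 27% of their change in bond order. The blind forecast that the transition state would be central does not hold: the saddle point is early.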